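Start with the drawing: `Cc1ccc(/[CH:2]=[CH:4]/[CH2:3][B:9]2OCCO2)cc1>>Cc1ccc([C@H:2]([CH:4]=[CH2:3])[B:9]2OCCO2)cc1`. On the left, C2 carries a hydrogen and a benzene ring with a methyl group para to the chain. C2 is double-bonded to C4, and C4 is joined to the methylene carbon C3. C3 holds B9, and B9 sits in a five-membered ring with two oxygens and two carbons. On the right, that boron ring stands on C2, next to the aryl ring, and C3 has become the end of a vinyl group. The step drawn here, read from left to right, is a 1,3-borotropic shift of an allylboron compound.

Reading the two sides against each other, B9-C2 forms and B9-C3 breaks. C3-C4 rises to a double bond and C4-C2 drops to a single bond.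

The saddle point and the minima on both sides were optimised at B3LYP-D3(BJ)/def2-SVP, and each further level here is a single point on those structures. What does it cost to carry the boron across the three-carbon chain? What is the energy difference between the two sides? And how far do these two numbers differ from one level to the next?

The level is B3LYP-D3(BJ)/def2-SVP in the gas phase and the energies are given in electronic energy, unless something else is named; a barrier is counted from the reactant at its lowest located minimum. For the boron shift, the calculation finds a barrier in electronic energy above the reactant at its lowest located minimum at B3LYP-D3(BJ)/def2-SVP in the gas phase that comes to 42.1 kcal/mol. Going from left to right, the step carries a reaction energy of 6.1 kcal/mol in electronic energy between the separate, relaxed molecules of the two sides at B3LYP-D3(BJ)/def2-SVP in the gas phase.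

What happens to these two numbers when a second level is applied to those same structures? Computed this way, the step has a barrier in electronic energy above the reactant at its lowest located minimum at M06-2X/6-31G(d)//B3LYP-D3(BJ)/def2-SVP in the gas phase that comes to 38.1 kcal/mol. The two sides of the drawing now stand at a reaction energy of 5.5 kcal/mol in electronic energy between the separate, relaxed molecules of the two sides at M06-2X/6-31G(d)//B3LYP-D3(BJ)/def2-SVP in the gas phase. Going from B3LYP-D3(BJ)/def2-SVP to M06-2X/6-31G(d)//B3LYP-D3(BJ)/def2-SVP, in electronic energy in the gas phase, lowers the barrier, counted from the reactant at its lowest located minimum, by 4.0 kcal/mol.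

One more level remains, again on the same structures. What does it give for the climb and for the two sides? The climb comes out as a barrier in electronic energy above the reactant at its lowest located minimum at ωB97M-V/def2-TZVP//B3LYP-D3(BJ)/def2-SVP in the gas phase that comes to 40.4 kcal/mol. For the step from left to right, the calculation has a reaction energy of 4.4 kcal/mol in electronic energy between the separate, relaxed molecules of the two sides at ωB97M-V/def2-TZVP//B3LYP-D3(BJ)/def2-SVP in the gas phase. Going from B3LYP-D3(BJ)/def2-SVP to ωB97M-V/def2-TZVP//B3LYP-D3(BJ)/def2-SVP, in electronic energy in the gas phase, lowers the barrier, counted from the reactant at its lowest located minimum, by 1.7 kcal/mol.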